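I write the step down as drawn: `C[Si](C)(C)Oc1cc[c:4](-[c:3]2[n:8][o:7][c:5](=O)[o:2]2)cc1>>C[Si](C)(C)Oc1cc[c:4]([N:8]=[C:3]=[O:2])cc1.O=[C:5]=[O:7]`. One ring of the reactant has five members. C3 carries the aryl ring through C4, and its ring neighbours are N8 and O2. C5 sits between O7 and O2 and bears an exocyclic oxygen. The aryl ring has a trimethylsilyloxy group para to C4. On the product side I find one new bond, C4-N8. I count three bonds that break: C4-C3, N8-O7 and C5-O2. The step drawn here, read from left to right, is a loss of carbon dioxide from a dioxazolone to an isocyanate (the Lossen type). C5 leaves with O7 and its exocyclic oxygen as carbon dioxide. C3 stays with N8 and O2 in the isocyanate. C3-O2 rises to a double bond. O7-C5 rises to a double bond.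

What would one expect from this before any number? The forecaster reasoned that N8-O7 was the weakest link and should stretch ahead of the others. The forecaster mistakenly reasoned that an electron pair released on N8 would push the aryl group across, whereas the N8-O7 pair leaves with O7 and the aryl group brings its own pair to an electron-poor N8. It argued that this migration in the same motion would keep the barrier down. The forecaster judged that the para silyloxy group would help the migration only slightly. The forecaster expected the step to release energy. It reasoned that the two carbon-oxygen double bonds of carbon dioxide would be very strong. It argued that the cumulated double bonds of the isocyanate and the loss of the weak N8-O7 should outweigh the bonds given up.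

Now I want numbers, and I fix what they mean. Unless something else is named, an energy here is an electronic energy at ωB97M-V/def2-TZVP on geometries from B3LYP-D3(BJ)/def2-SVP in the gas phase, and a barrier is counted from the reactant at its lowest located minimum. The calculation gives a barrier in electronic energy above the reactant at its lowest located minimum at ωB97M-V/def2-TZVP//B3LYP-D3(BJ)/def2-SVP in the gas phase that comes to 44.7 kcal/mol. The blind forecast of 32.0 kcal/mol for the barrier in electronic energy above the reactant at its lowest located minimum at ωB97M-V/def2-TZVP//B3LYP-D3(BJ)/def2-SVP in the gas phase was 12.7 kcal/mol too low.

I keep the geometries and change only the method. Side by side, the barrier in electronic energy above the reactant at its lowest located minimum in the gas phase, always with the saddle point and the minima on both sides as optimised at B3LYP-D3(BJ)/def2-SVP, comes to 41.3 kcal/mol at B3LYP-D3(BJ)/def2-SVP, 36.9 kcal/mol at B3LYP-D3(BJ)/def2-TZVP, 46.6 kcal/mol at M06-2X/6-311+G(d,p), 49.3 kcal/mol at M06-2X/def2-TZVP and 44.7 kcal/mol at ωB97M-V/def2-TZVP. I measure each shift from the method of the geometry. In electronic energy in the gas phase, the change from B3LYP-D3(BJ)/def2-SVP to B3LYP-D3(BJ)/def2-TZVP//B3LYP-D3(BJ)/def2-SVP lowers the barrier, counted from the reactant at its lowest located minimum, by 4.3 kcal/mol. I change the functional next. In electronic energy in the gas phase, the change from B3LYP-D3(BJ)/def2-SVP to M06-2X/6-311+G(d,p)//B3LYP-D3(BJ)/def2-SVP raises the barrier, counted from the reactant at its lowest located minimum, by 5.3 kcal/mol. I take one more step along that line. In electronic energy in the gas phase, the change from B3LYP-D3(BJ)/def2-SVP to M06-2X/def2-TZVP//B3LYP-D3(BJ)/def2-SVP raises the barrier, counted from the reactant at its lowest located minimum, by 8.1 kcal/mol.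

Last I vary the surroundings of the molecule. Going from the gas phase to a conductor-like polarizable continuum model of acetonitrile at B3LYP-D3(BJ)/def2-SVP, in electronic energy, lowers the barrier, counted from the reactant at its lowest located minimum, by 1.8 kcal/mol. I try a second description of the same surroundings. Going from the gas phase to the SMD (solvation model based on density) continuum model of acetonitrile at B3LYP-D3(BJ)/def2-SVP, in electronic energy, lowers the barrier, counted from the reactant at its lowest located minimum, by 2.0 kcal/mol. Then I try other surroundings. Going from the gas phase to a conductor-like polarizable continuum model of toluene at B3LYP-D3(BJ)/def2-SVP, in electronic energy, moves the barrier, counted from the reactant at its lowest located minimum, by 0.9 kcal/mol, which counts as about the same. Again I try a second description. Going from the gas phase to the SMD (solvation model based on density) continuum model of toluene at B3LYP-D3(BJ)/def2-SVP, in electronic energy, moves the barrier, counted from the reactant at its lowest located minimum, by 0.9 kcal/mol, which counts as about the same.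

That leaves the place where the step ends up. The step has a reaction energy in electronic energy between the minima at the two ends of the path at B3LYP-D3(BJ)/def2-SVP in the gas phase that comes to -43.5 kcal/mol. It has a reaction energy in electronic energy between the minima at the two ends of the path at ωB97M-V/def2-TZVP//B3LYP-D3(BJ)/def2-SVP in the gas phase that comes to -38.7 kcal/mol. It also shows a reaction energy in electronic energy between the separate, relaxed molecules of the two sides at ωB97M-V/def2-TZVP//B3LYP-D3(BJ)/def2-SVP in the gas phase that comes to -35.9 kcal/mol. The blind forecast of -45.0 kcal/mol for the reaction energy in electronic energy between the separate, relaxed molecules of the two sides at ωB97M-V/def2-TZVP//B3LYP-D3(BJ)/def2-SVP in the gas phase was 9.1 kcal/mol too low.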